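Look at the drawn reactant with me, `[H]/N=C/N(C)C[CH2:8][CH2:6][OH:5]`. C6 carries the hydroxyl oxygen O5 and the hydrogen H6, and its carbon neighbour is the methylene C8. Beyond C8 comes another methylene, then a nitrogen that bears a methyl group and the carbon of a carbon-nitrogen double bond. That whole amidine end appears unchanged in the product `[H]/N=C/N(C)C[CH3:8]`.

What has to happen, then? The C6-C8 bond breaks, which cuts the end carbon away from the chain. The C6-H6 bond breaks as well, and the C8-H6 bond forms, so C8 ends up as the methyl carbon of an ethyl group. What is left of the alcohol end is the small fragment `[H]/[O+:5]=[C-:6]\[H]`, drawn with a positive formal charge on O5 and a negative one on C6. C6-O5, single in the reactant, rises to a double bond in that drawing.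

Which atoms form the ring at the saddle point? C6, C8 and H6 form a three-membered ring of reacting atoms there, and C6-O5 lies outside it.

Now you need energies, and with them a convention. Here energies are given in electronic energy at B3LYP-D3(BJ)/def2-SVP in the gas phase, unless something else is named, and a barrier is counted from the minimum at the reactant end of the path.

How high is the saddle point at the level that gave the geometries? What do the other two levels give on those same structures? The climb at the geometry's own level comes out as an 86.1 kcal/mol barrier in electronic energy above the minimum at the reactant end of the path at B3LYP-D3(BJ)/def2-SVP in the gas phase. Next in line you have a 90.5 kcal/mol barrier in electronic energy above the minimum at the reactant end of the path at M06-2X/def2-TZVP//B3LYP-D3(BJ)/def2-SVP in the gas phase. The third level yields an 89.5 kcal/mol barrier in electronic energy above the minimum at the reactant end of the path at ωB97M-V/def2-TZVP//B3LYP-D3(BJ)/def2-SVP in the gas phase.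

And where does the path end? The two fragments are reached with a reaction energy in electronic energy between the minima at the two ends of the path at B3LYP-D3(BJ)/def2-SVP in the gas phase that comes to 57.0 kcal/mol. The second level returns a reaction energy in electronic energy between the minima at the two ends of the path at M06-2X/def2-TZVP//B3LYP-D3(BJ)/def2-SVP in the gas phase that comes to 60.0 kcal/mol. From the third you get a reaction energy in electronic energy between the minima at the two ends of the path at ωB97M-V/def2-TZVP//B3LYP-D3(BJ)/def2-SVP in the gas phase that comes to 57.9 kcal/mol.

Now set each barrier against that of the geometry's own level, in the same order. You find that in electronic energy in the gas phase, the change from B3LYP-D3(BJ)/def2-SVP to M06-2X/def2-TZVP//B3LYP-D3(BJ)/def2-SVP raises the barrier, counted from the minimum at the reactant end of the path, by 4.4 kcal/mol. For the remaining level, in electronic energy in the gas phase, the change from B3LYP-D3(BJ)/def2-SVP to ωB97M-V/def2-TZVP//B3LYP-D3(BJ)/def2-SVP raises the barrier, counted from the minimum at the reactant end of the path, by 3.4 kcal/mol.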